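In `COC(OC)[N:6]=[C:1]=[N:7]C.[O:9]=[CH:8][OH:2]>>COC(OC)[NH:6]/[C:1](=[N:7]/C)[O:9][CH:8]=[O:2]`, the bonds to be made are N6-H2 and C1-O9, and the bond to be broken is O2-H2. As drawn, from left to right, this step is an addition of a carboxylic acid to a carbodiimide over a ring of six, giving the O-acylisourea.

What are the two molecules? `C[N:7]=[C:1]=[N:6]C(OC)OC` is the carbodiimide: C1 stands between N6 and N7, with a double bond to each. N7 carries a methyl group. N6 carries a carbon that holds one hydrogen and two methoxy groups. `[O:9]=[CH:8][OH:2]` is formic acid: C8 carries one hydrogen, a double bond to O9 and a single bond to O2, and O2 bears H2.

Which atoms of the acid go where? The oxygen that reaches C1 is O9, the doubly bonded oxygen of the acid, and H2 passes from O2 to N6. C8-O2 rises to a double bond, O9-C8 drops to a single bond, and N6-C1 drops to a single bond.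

What stands at the reacting atoms in the product? In `C/[N:7]=[C:1](/[NH:6]C(OC)OC)[O:9][CH:8]=[O:2]`, C1 carries O9, N6 and a double bond to N7. O9 is the link between C1 and C8, and O2 is the carbonyl oxygen.

All barriers rest on electronic energies from B3LYP-D3(BJ)/def2-SVP; barriers are heights above the separated molecules; the geometries are those optimised in the gas phase, and a solvent model enters by single-point energies on them. This step's barrier is 5.1 kcal/mol in a conductor-like polarizable continuum model of acetonitrile and 6.1 kcal/mol in the SMD (solvation model based on density) continuum model of acetonitrile, and the shift is +1.0 kcal/mol. Across the 69 steps counted in this class, a median shift of +0.8 kcal/mol is found, and a span of +0.5 kcal/mol to +1.2 kcal/mol for eight of ten; this step is not one of the counted; it lies within that span. Should a further step of the class come up, add 0.8 kcal/mol to the value in the conductor-like model of acetonitrile, and the result estimates that step's barrier in the SMD model of acetonitrile; the margin that goes with the estimate is 0.4 kcal/mol, the farthest that the span runs from its median; the margin takes up the spread of the shift: how near a continuum model comes to a real solvent is another matter. On the present step 5.1 kcal/mol plus 0.8 kcal/mol comes out at 5.9 kcal/mol; in the SMD model of acetonitrile the calculation finds 6.1 kcal/mol, a distance of 0.2 kcal/mol, inside the margin; the barrier in the conductor-like model of acetonitrile, left as it is, lies 1.0 kcal/mol from the value computed in the SMD model of acetonitrile. For steps of this kind the more reliable ωB97M-V/def2-TZVP puts the gas-phase barrier about 6 kcal/mol higher than B3LYP-D3(BJ)/def2-SVP does.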